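The carbons of the bonds to be made and broken carry their atom labels in the reaction `Cl[C:6]1=[CH:2][CH:10]=[CH:7][CH2:3][CH2:12]1.N#C/[CH:8]=[CH:5]/C#N>>Cl[c:6]1[cH:2][cH:10][cH:7][cH:3][cH:12]1.N#C[CH2:8][CH2:5]C#N`. The step drawn here, read from left to right, is a transfer of two hydrogens from a dihydroarene to an alkene, drawn as one step. The bonds made are H3-C8 and H12-C5, and the bonds broken are H3-C3 and C12-H12. The molecule that gives up the hydrogens is the chlorocyclohexadiene `Cl[C:6]1=[CH:2][CH:10]=[CH:7][CH2:3][CH2:12]1`. Its six-membered ring runs through C6, C2, C10, C7, C3 and C12 and closes back on C6. As drawn, the ring holds the double bonds C6-C2 and C10-C7, which are joined by the single bond C2-C10. C3 and C12 are neighbouring methylene carbons, each with two hydrogens: H3 is one of the pair on C3, and H12 is one of the pair on C12. Chlorine sits on C6, the ring neighbour of C12, while C7 is the ring neighbour of C3. C2, C10 and C7 bear one hydrogen each. The molecule that takes up the hydrogens is the alkene `N#C/[CH:8]=[CH:5]/C#N`. Its carbons C8 and C5 are joined by a double bond, and each bears one hydrogen and one cyano group, the two cyano groups lying trans as drawn. H3 passes from C3 to C8, and H12 passes from C12 to C5. New in `Cl[c:6]1[cH:2][cH:10][cH:7][cH:3][cH:12]1` is the benzene ring, which carries the chlorine on C6 and one hydrogen on each of the other five ring carbons. New in `N#C[CH2:8][CH2:5]C#N` is the single bond C8-C5, with each of these two carbons now a methylene carbon bearing one cyano group. Barriers from the separated molecules, in electronic energy, in the gas phase, on geometries optimised at B3LYP-D3(BJ)/def2-SVP. This step's barrier reads 27.9 kcal/mol at B3LYP/def2-SVP and 19.7 kcal/mol at B3LYP-D3(BJ)/def2-SVP, a move by -8.2 kcal/mol. The 32 steps of its class computed alike show -8.2 kcal/mol in the median for that change, eight of ten between -10.6 kcal/mol and -5.3 kcal/mol: this step lies inside that span. The barrier at B3LYP/def2-SVP with the class's median added came within 2.9 kcal/mol of the barrier at B3LYP-D3(BJ)/def2-SVP in eight of ten or more of these steps: allow for as much on a next step of the class. For this step the sum is 19.7 kcal/mol and the barrier at B3LYP-D3(BJ)/def2-SVP 19.7 kcal/mol: 0.0 kcal/mol apart, within the allowance; taken as it is, the barrier at B3LYP/def2-SVP misses that at B3LYP-D3(BJ)/def2-SVP by 8.2 kcal/mol; this step is one of the 32 steps counted. With the geometries unchanged, a better level, ωB97M-V/def2-TZVP, gives this step a barrier of 30.6 kcal/mol.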